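Both paths share their starting structures, `C[C:7]#[CH:5]` and `CC(=O)OC[S:3][OH:4]`, and they share a plan. In the first molecule a triple bond joins C5, the terminal carbon with its hydrogen, to C7, the carbon that carries the methyl group. In the second, sulfur S3 stands between O4 and a methylene carbon that is tied to the ester group, and O4 holds H4. Each path breaks O4-H4, hands H4 to one carbon of the triple bond and joins S3 to the other. On each path two bonds form and one breaks. O4 stays on sulfur, drawn with a double bond on the product side, and the triple bond ends as a carbon-carbon double bond.

What has to be known at the outset is which carbon takes which atom. One way is drawn as `C[C:7]#[CH:5].CC(=O)OC[S:3][OH:4]>>CC(=O)OC[S@@:3]([C:7](C)=[CH2:5])=[O:4]`. Here C7-S3 forms and C5-H4 forms, giving `C=C(C)[S@@](=O)COC(C)=O`, with sulfur on the carbon that bears the methyl group. This is the sulfur at more substituted carbon path. The other way is drawn as `C[C:7]#[CH:5].CC(=O)OC[S:3][OH:4]>>CC(=O)OC[S@@:3](/[CH:5]=[CH:7]/C)=[O:4]`. Here C5-S3 forms and C7-H4 forms, giving `C/C=C/[S@@](=O)COC(C)=O`, with sulfur on the terminal carbon. This is the sulfur at less substituted carbon path. The two products hold the same atoms and differ in where sulfur stands.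

The drawings show only the two ends, and three things remain open. How far has each path come at its transition state? How high does each barrier stand? And where do the two transition states differ at all?

Any claim on how far a bond has come needs a yardstick, and here by bond order is meant the Wiberg bond order in the IAO basis, by charge the IAO charge, at B3LYP-D3(BJ)/def2-SVP. The new bonds differ from one path to the other, so each path has to be questioned on its own. How far have the two new bonds come on the path drawn with sulfur going to C7? C5-H4 has made 43% of its change in bond order at the transition state of the sulfur at more substituted carbon path, and C7-S3 has made 42% of its change in bond order. And the bond that H4 leaves? O4-H4 and C5-H4 are about equally far along at the transition state of the sulfur at more substituted carbon path, and O4-H4 and C7-S3 are about equally far along at the transition state of the sulfur at more substituted carbon path.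

The same questions go to the rival saddle point. C7-H4 has made 41% of its change in bond order at the transition state of the sulfur at less substituted carbon path, and C5-S3 has made 43% of its change in bond order. For the bond that H4 leaves, O4-H4 and C7-H4 are about equally far along at the transition state of the sulfur at less substituted carbon path. Where do these saddle points stand on the way between the two sides? The transition state is central in both paths.

A height is what the comparison still needs. For the energies that now come in, here the level is ωB97M-V/def2-TZVP//B3LYP-D3(BJ)/def2-SVP in the gas phase, energies are told in electronic energy and a barrier is measured from the separated molecules, save where something else is named. Set side by side, from the sulfur at less substituted carbon path to the sulfur at more substituted carbon path the barrier in electronic energy above the separated molecules at ωB97M-V/def2-TZVP//B3LYP-D3(BJ)/def2-SVP in the gas phase goes down by 4.2 kcal/mol, from 23.9 kcal/mol to 19.7 kcal/mol. As to the verdict, the sulfur at more substituted carbon path is favoured over the sulfur at less substituted carbon path, of the paths computed.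

That leaves the third question, and a careful reader starts with the atoms that play the same part on both paths. For these atoms, the two paths are about the same in the share of its change in bond order that O4-H4 has made, the charge on S3, the charge on O4 and the charge on H4, all at the transition state. What, then, do the two carbons of the triple bond carry at each saddle point? The calculation places -0.35 e on C5 at the transition state of the sulfur at more substituted carbon path and 0.00 e on C7. The rival saddle point has -0.22 e on C5 at the transition state of the sulfur at less substituted carbon path and -0.13 e on C7.

Do the two product sides stand apart in energy? The reaction energy in electronic energy between the separate, relaxed molecules of the two sides at ωB97M-V/def2-TZVP//B3LYP-D3(BJ)/def2-SVP in the gas phase on the sulfur at less substituted carbon path, -23.1 kcal/mol, and that on the sulfur at more substituted carbon path, -22.9 kcal/mol, are about the same.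

One check remains. How do the two barriers read at the level that produced the geometries? The barrier in electronic energy above the separated molecules at B3LYP-D3(BJ)/def2-SVP in the gas phase on the sulfur at more substituted carbon path, 13.6 kcal/mol, is lower than that on the sulfur at less substituted carbon path, 17.7 kcal/mol.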